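`CCC(=O)c1cccc[c:9]1[O:4]/[C:5](C)=[N:8]/C`

The ring carbon C9 carries O4, and the ring carbon next to C9 bears a propanoyl group. O4 is bonded to C5, which bears a methyl group and a double bond to N8. N8 bears a methyl group of its own. The step as drawn is `CCC(=O)c1cccc[c:9]1[O:4]/[C:5](C)=[N:8]/C>>CCC(=O)c1cccc[c:9]1[N:8](C)[C:5](C)=[O:4]`.

C9-N8 forms and C9-O4 breaks. O4-C5 rises to a double bond, and C5-N8 drops to a single bond. As drawn, from left to right, this step is a Chapman rearrangement.

The forecaster reasoned that N8 would attack C9 with O4 as the leaving group. It reasoned that the propanoyl carbonyl would take up negative charge from the ring as N8 came in. The forecaster expected C9-N8 to develop first for that reason, with C9 going tetrahedral. C9-O4 would lengthen and release only then, so the path should run in two stages. The forecaster judged that the transition state would be central. It reasoned that the disruption of the ring at C9 and the reluctance of the aryl oxygen to leave would make up the height of the barrier. That cost should outweigh the help of the propanoyl group.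

The calculation now takes over, along the path. What follows is electronic energy at B3LYP-D3(BJ)/def2-SVP in the gas phase wherever nothing else is named, with each barrier counted from the minimum at the reactant end of the path. The bond orders are of Wiberg's kind, in the IAO basis and the charges are IAO charges.

Look at N8 and C9, and at C9-O4 beside them: at 3% of the stretch of the path in which the bonds change the electronic energy at B3LYP-D3(BJ)/def2-SVP in the gas phase is 16.2 kcal/mol above the minimum at the reactant end of the path, with C9-N8 at 2.23 Å (bond order 0.07), C9-O4 at 1.41 Å (0.95).

How high does the path climb? The calculation gives a barrier of 32.1 kcal/mol in electronic energy above the minimum at the reactant end of the path at B3LYP-D3(BJ)/def2-SVP in the gas phase. Beside it stands a barrier of 32.4 kcal/mol in electronic energy above the minimum at the reactant end of the path at ωB97M-V/def2-TZVP//B3LYP-D3(BJ)/def2-SVP in the gas phase. The blind forecast of 35.0 kcal/mol for the barrier in electronic energy above the minimum at the reactant end of the path at B3LYP-D3(BJ)/def2-SVP in the gas phase came out 2.9 kcal/mol too high.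

Where does the transition state lie? The transition state lies at 46% of the stretch of the path in which the bonds change. The blind forecast that the transition state would be central holds: judged by how far the bond changes have come, the transition state is central.

Do C9-N8 and C9-O4 change at one pace, or does one trail the other? The forecast that C9-N8 would change before C9-O4 along the path holds: along the path C9-O4 lags behind C9-N8. In the two bonds themselves, C9-N8 is half changed at 42% of the stretch of the path in which the bonds change, and C9-O4 is half changed at 62% of that stretch. C9-N8 is further along than C9-O4 at the transition state.

And the shape of the path as a whole? The blind forecast that the path would run in two stages does not hold: along the path the bonds change in one stage.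

Around C9, look once more at C9-N8 and C9-O4: at 50% of the stretch of the path in which the bonds change the electronic energy at B3LYP-D3(BJ)/def2-SVP in the gas phase is 31.9 kcal/mol above the minimum at the reactant end of the path, with C9-N8 at 1.72 Å (bond order 0.62), C9-O4 at 1.60 Å (0.67). At 50% of that stretch the path is not yet at its end: the energy there lies 52.5 kcal/mol above the minimum at the product end of the path. The step as a whole carries a reaction energy of -20.6 kcal/mol in electronic energy between the minima at the two ends of the path at B3LYP-D3(BJ)/def2-SVP in the gas phase.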